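Methyl groups stand on two nitrogen atoms, a phenyl group on a third, and a trifluoromethyl group on one carbon of the triple bond in `C/[N:4]=[N+:3](\C)[N-:9]c1ccccc1.FC(F)(F)[C:8]#[CH:6]>>C[N:4]1[N:3](C)[N:9](c2ccccc2)[C:8](C(F)(F)F)=[CH:6]1`. As drawn, from left to right, this step is a 1,3-dipolar cycloaddition of an azimine to an alkyne. The azimine is an open chain of three nitrogen atoms. N3 stands in the middle of the chain, carries a methyl group and bears the formal positive charge. N4 is one terminus: it carries a methyl group and is joined to N3 by the drawn double bond. N9 is the other terminus: it carries the phenyl group, bears the formal negative charge and is joined to N3 by a drawn single bond. The alkyne has its triple bond between C6 and C8. C8 carries the trifluoromethyl group, and C6 carries a hydrogen atom. The two molecules join end to end: N4 is paired with C6, the carbon with the hydrogen atom, and N9 with C8, the carbon with the trifluoromethyl group. Two new bonds form in this step, N4-C6 and N9-C8. N4-N3 drops to a single bond, and C6-C8 drops to a double bond. N3-N9 is drawn as a single bond on both sides of the arrow. New in the product is a five-membered ring of N4, N3, N9, C8 and C6, with three nitrogen atoms in a row and a carbon-carbon double bond. As drawn, it carries no formal charge. In this ring N4 bears its methyl group and C6, N9 bears its phenyl group and C8, C6 bears its hydrogen atom, and C8 bears its trifluoromethyl group. Geometries from B3LYP-D3(BJ)/def2-SVP; on them electronic energies in the gas phase, barriers from the separated molecules. This step's barrier reads 9.5 kcal/mol at M06-2X/def2-TZVP and 8.3 kcal/mol at ωB97M-V/def2-TZVP, a move by -1.2 kcal/mol. For that change the class's median is -0.9 kcal/mol over 255 steps computed alike; eight of ten lie between -1.7 kcal/mol and -0.2 kcal/mol; this step lies inside that span. In eight of ten or more of these steps the class's median, added to the barrier at M06-2X/def2-TZVP, gave the barrier at ωB97M-V/def2-TZVP to within 0.8 kcal/mol: on a next step of the class computed alike allow for that much. For this step the sum is 8.6 kcal/mol and the barrier at ωB97M-V/def2-TZVP 8.3 kcal/mol: 0.3 kcal/mol apart, within the allowance.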